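On the labelled atoms of `C[C:9](Cl)=[C:2]=O.CC(C)C=[C:8]=[O:7]>>CC(C)/C=[C:8]1/[C@@:9](C)(Cl)[C:2](=O)[O:7]1`, the bonds to be made are C9-C8 and C2-O7, and nothing is broken outright. As drawn, from left to right, this step is a [2+2] cycloaddition of two ketenes to a 4-alkylidene beta-lactone (the diketene type). The left-hand molecule, `C[C:9](Cl)=[C:2]=O`, is a ketene whose end carbon C9 bears a methyl group and a chlorine atom, so that carbon carries no hydrogen. Its C2 is the central ketene carbon, double-bonded to C9 on one side and to its own oxygen on the other. The right-hand molecule, `CC(C)C=[C:8]=[O:7]`, is also a ketene. Its end carbon bears one hydrogen and an isopropyl group, its central carbon is C8, and its oxygen is O7. C9 of the chlorinated ketene bonds to C8 of the other ketene, and O7 bonds to C2. C9-C2 drops to a single bond, and C8-O7 drops to a single bond. The chlorinated ketene therefore reacts through its carbon-carbon double bond, and the isopropyl ketene through its carbon-oxygen double bond. The product holds a new four-membered ring made of C8, C9, C2 and O7. In it, C9 bears the methyl group, the chlorine, C8 and C2, and it is drawn in one configuration. C2 is the carbonyl carbon of the lactone, now bonded to O7. C8 bears O7, C9 and a double bond out of the ring to the carbon with the isopropyl group, and that double bond is drawn with one defined geometry. Barriers from the separated molecules, in electronic energy, in the gas phase, on geometries optimised at B3LYP-D3(BJ)/def2-SVP. Between M06-2X/def2-TZVP and ωB97M-V/def2-TZVP this step's barrier moves by -1.0 kcal/mol: from 18.8 kcal/mol to 17.8 kcal/mol. Eight of ten of the 266 steps of its class computed alike show a move between -1.8 kcal/mol and -0.3 kcal/mol, with a median of -0.9 kcal/mol: this step lies inside that span. In eight of ten or more of these steps the class's median, added to the barrier at M06-2X/def2-TZVP, gave the barrier at ωB97M-V/def2-TZVP to within 0.9 kcal/mol: on a next step of the class computed alike allow for that much. For this step too the sum came within the allowance: 17.9 kcal/mol, 0.1 kcal/mol from its barrier at ωB97M-V/def2-TZVP.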